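Which bonds have to be made and broken between the labelled atoms of `Cl[C:4]1=[CH:2][CH:8]=[CH:1]C1.C=C[CH:5]=[O:3]>>C=C[C@@H:5]1[C@@:4]2(Cl)C[C@H:1]([CH:8]=[CH:2]2)[O:3]1`? As drawn, from left to right, this step is a hetero-Diels-Alder reaction of a diene with a heterodienophile.

How many bonds change? Two bonds form, C4-C5 and C1-O3. No bond breaks. Four further bonds change their order: C4-C2, C8-C1, C2-C8 and C5-O3.

What does the diene bring? The diene `Cl[C:4]1=[CH:2][CH:8]=[CH:1]C1` is a five-membered carbon ring. C4-C2 and C8-C1 are its double bonds, and the single bond C2-C8 joins them. A methylene carbon closes the ring between C1 and C4, and these two atoms are the ends of the diene. C4 bears the chlorine atom, and C1 bears a hydrogen atom.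

What does the other partner bring? The heterodienophile `C=C[CH:5]=[O:3]` is an aldehyde. C5-O3 is its carbonyl double bond, and C5 bears a hydrogen atom and a vinyl group. The vinyl group stands outside the bonds that change.

Which end goes to which? C4, the chlorine-bearing end, bonds to the carbonyl carbon C5, and C1 bonds to the carbonyl oxygen O3. C4-C2 drops to a single bond, C8-C1 drops to a single bond, and C5-O3 drops to a single bond. C2-C8 rises to a double bond. At the saddle point the reacting atoms form a ring of six atoms, and its shape is endo.

What is new in the product? In `C=C[C@H:5]1[O:3][C@H:1]2[CH:8]=[CH:2][C@:4]1(Cl)C2`, a bridge of C5 and O3 spans C4 and C1, and the vinyl group stays on C5.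

Electronic energies in the gas phase, barriers from the separated molecules; both levels on geometries from B3LYP-D3(BJ)/def2-SVP. This step's barrier is 25.3 kcal/mol at B3LYP/def2-SVP and 17.2 kcal/mol at B3LYP-D3(BJ)/def2-SVP: it moves by -8.1 kcal/mol. In its class, 638 steps computed alike, the same change comes to -7.2 kcal/mol in the median and to between -8.9 kcal/mol and -6.0 kcal/mol in eight of ten: this step lies inside that span. What to allow for on a next step of this class computed alike: 1.7 kcal/mol around the barrier at B3LYP/def2-SVP with the class's median added, as in eight of ten or more of these steps. For this step too the sum came within the allowance: 18.1 kcal/mol, 0.9 kcal/mol from its barrier at B3LYP-D3(BJ)/def2-SVP.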